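What do the drawn structures show? The methyl member is `C[N@@H+:2]([O-:6])[C:8](C)(C)C` and the isopropyl member is `CC(C)[N@@H+:2]([O-:6])[C:8](C)(C)C`. In each reactant N2 carries four things: a hydrogen, the oxide oxygen O6, the tert-butyl group through its quaternary carbon C8, and one further alkyl group. N2 is drawn with a positive formal charge and O6 with a negative one.

Which bonds change? The labelled reaction of the methyl member is `C[C:8](C)(C)[N@@H+:2](C)[O-:6]>>C[C:8](C)(C)[O:6][NH:2]C`. C8-N2 breaks and C8-O6 forms, while N2 and O6 are bonded on both sides. The three reacting atoms make a ring of three at the saddle point, and the product is a single molecule with no formal charges drawn.

What is varied, and where does it sit? Only the further alkyl group on N2 differs, methyl in one member and isopropyl in the other. It stands directly on an atom that gives up a bond, and one bond away from the breaking bond itself.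

What would one expect from the structures alone? The forecaster pictured a tert-butyl fragment that would be largely detached from the nitrogen-oxygen fragment at the transition state. It reasoned that the isopropyl group should support that nitrogen-oxygen fragment a little better than methyl as an alkyl donor. It also reasoned that the four groups around N2 would press on each other harder in the isopropyl reactant, and that this pressure would be released as the carbon-nitrogen bond lengthens. The forecaster thought that both effects would act in one direction. The forecaster judged that the two alkyl groups are alike in electronic character, so it expected only a small gap.

How are the energies counted? Throughout, energies are given in electronic energy at B3LYP-D3/TZVP in the gas phase, unless something else is named, and a barrier is counted from the reactant as the data set optimised it on its own. The energies are the RGD1 data set's own, at B3LYP-D3/TZVP; the set assigned each saddle point to its reaction with a trained classifier and reports no path followed from any of them at a DFT level; bond orders and charges are ours, at B3LYP-D3(BJ)/def2-SVP on the data set's geometries.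

What does the change do to the barrier? The calculation gives this result: the barrier in electronic energy at B3LYP-D3/TZVP in the gas phase (above the reactant as the data set optimised it on its own) of the isopropyl member lies 2.3 kcal/mol below that of the methyl member.

What do the two saddle points look like? For what comes next, the bond orders are of Wiberg's kind, in the IAO basis and the charges are IAO charges, at B3LYP-D3(BJ)/def2-SVP on the data set's geometries. The varied group sits on N2. The bond to ask about is C8-N2, set beside C8-O6. According to the calculation, C8-N2 is further along than C8-O6 at the transition state of the methyl member, and at the transition state of the isopropyl member, C8-O6 is less advanced than C8-N2. On the position of the saddle point between the two sides, the transition state is central in both members. On lengths and charges, the two members are about the same in the C8-O6 distance, the C8-N2 distance, the charge on N2, the charge on C8 and the charge on O6, all at the transition state.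

Where does the product lie in energy? The calculation finds that the reaction energy in electronic energy at B3LYP-D3/TZVP in the gas phase (between the molecules of the two sides, each as the data set optimised it on its own) for the isopropyl member, -16.8 kcal/mol, is lower than that for the methyl member, -14.8 kcal/mol.

What became of the forecast? On which member: the blind forecast that the isopropyl member would have the lower barrier holds: the barrier in electronic energy at B3LYP-D3/TZVP in the gas phase (above the reactant as the data set optimised it on its own) for the isopropyl member, 56.2 kcal/mol, is lower than that for the methyl member, 58.5 kcal/mol. On the size of the gap: the blind forecast of 1.5 kcal/mol for the gap by which the isopropyl member would lie below the other, both barriers taken in electronic energy at B3LYP-D3/TZVP in the gas phase (above the reactant as the data set optimised it on its own), came out 0.8 kcal/mol too small, which counts as a hit.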